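The first thing the forecaster thought on seeing `c1(-c2cc3c(cc2)cc(cc3)OC)ccc(c([CH:7]=[O:9])c1)OC.[C:10](=O)([C@H]1[N:4](CCC1)[C:1]1=[CH:5]CCCC1)[OH:11]>>c1c(OC)cc2ccc(cc2c1)-c1cc(c(OC)cc1)[C@H:7]([OH:9])[C@@H:5]1CCCC/[C:1]1=[N+:4]1/CCC[C@H]1[C:10](=O)[O-:11]` was that the carboxylic acid of the proline unit would act as an internal acid, delivering H11 to O9 while C5 attacked C7. The drawing shows an addition of a proline enamine to an aldehyde.

In the enamine, N4 is bonded to C1, and C1 carries the double bond to C5 inside a six-membered ring. As drawn, C7-C5 and O9-H11 form and H11-O11 breaks. In the same step C1-C5 drops to a single bond, N4-C1 rises to a double bond and C7-O9 becomes single. The product carries a positive charge on N4 and a negative charge on O11.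

The forecaster expected one compact cyclic event. The forecaster judged the aldehyde less electrophilic than a simple aliphatic one. It reasoned that the ortho methoxy group would donate electron density into the ring, and that conjugation with the aryl system would deactivate the carbonyl further. The forecaster thought the enamine a good donor, and it reasoned that the proton transfer would remove the need for a bare alkoxide. Reorganising the contact between acid and carbonyl should cost energy, and pyramidalising the enamine carbon should add to that cost. The forecaster concluded that the barrier should reflect this balance.

On the lengths, the forecaster reasoned that charge separation would find no outside stabilisation. It reasoned that the transition state would have to keep its charges close together. It thought that this would push the transition state later, with C7-C5 well formed but longer than a finished single bond. The forecaster expected negative charge on O9 to make that oxygen much more basic than the carboxylate. It reasoned that H11 should move substantially towards O9, with O9-H11 correspondingly short.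

Behind the energies and geometries stands a neural network potential, OrbMol v2. Barriers start from the complex of both partners, as gas-phase free energy (low modes treated after Grimme, 1 atm and 298 K), except where stated. The step as a whole comes with a reaction energy of 0.9 kcal/mol, from start to end of the path. The climb to the saddle point comes out as a barrier of 11.2 kcal/mol. The blind guess of 15.0 kcal/mol for the barrier ended up 3.8 kcal/mol too high. One initial conformer stands behind the barrier.

The new carbon-carbon bond comes next. The computed saddle point shows C7-C5 of length 1.95 Å at the saddle. The guess of 1.90 Å for C7-C5 came out 0.05 Å too short. The product has C7-C5 measuring 1.57 Å at the path's product end.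

Wiberg bond orders stem from GFN2-xTB. The bonds around the enamine carbon show a C7-C5 bond order of 0.45 in the transition structure, a C1-C5 bond order of 1.31 and an N4-C1 bond order of 1.39. The two carbon-oxygen bonds in the reacting groups show a C7-O9 bond order of 1.39 and an O11-C10 bond order of 1.26.

The proton remains. The acid in the reactant has H11-O11 at 0.99 Å at the path's reactant end. The computed saddle point has an H11-O11 length of 1.07 Å at the transition state, with an H11-O11 bond order of 0.62. On the side of the aldehyde oxygen, the same structure has an O9-H11 bond order of 0.22. The alcohol in the product has O9-H11 measuring 0.99 Å at the product end. For this bond the saddle point has an O9-H11 length of 1.41 Å at the saddle. The guess of 1.20 Å for O9-H11 turned out 0.21 Å too short. The potential imitates ωB97M-V with def2-TZVPD. To match DFT on similar steps, the energy of the saddle point was lowered by three tenths of a kcal/mol.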